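Start with what is drawn: `O(c1cc2[C@@H](c3ccccc3)[C@H:2]([C@@](CCCC)(CC)CS(c2cc1)(=O)=O)O)C.c12c(C([N:6]([O:4])C2=O)=O)cccc1>>C(C[C@@]1(CC)[C:2]([C@H](c2ccccc2)c2cc(OC)ccc2S(C1)(=O)=O)O)CC.c1cccc2c1C([N:6](C2=O)[OH:4])=O`. On the left stands the substrate, a seven-membered cyclic sulfone fused to a benzene ring that carries a methoxy group. One ring carbon holds a butyl and an ethyl group, another holds a phenyl group, and between those two lies C2, which bears a hydroxyl group and H2. The second reactant is the phthalimide oxyl, with O4 sitting on N6. On the right, the former H2 sits on O4, and the hydroxyl group stays on C2. The C2-H2 bond breaks and the H2-O4 bond forms. As drawn, the step is a hydrogen atom transfer to the phthalimide N-oxyl radical.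

The forecaster saw the structures, the changing bonds, the method and what was asked, but no number. It reasoned that the hydroxyl group on C2 should weaken the carbon-hydrogen bond, since its oxygen lone pair should stabilise the developing radical. The forecaster thought the carbon should also be more hydridic, which would suit the electrophilic oxyl radical. The oxygen-hydrogen bond of the hydroxy imide was thought to be rather weak. The forecaster judged that the step should be slightly uphill. The forecaster argued that the sulfone would slightly reduce the hydridic character. The groups flanking C2 should hinder approach of the flat oxyl radical and limit how far the ring could flatten. Loss of the carbon-hydrogen stretch was thought to pull the free-energy barrier down through zero-point energy, and tightening of the soft modes should push it back up. For the geometry, it reasoned that a slightly uphill step should have a slightly late transition state, with H2 shared between C2 and O4.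

For the energies, numbers mean gas-phase free energy (low modes after Grimme, at 298 K and 1 atm), counted from the two partners' complex. The origin of both energies and geometries is OrbMol v2, which is a neural network potential. The potential imitates ωB97M-V with def2-TZVPD. The electronic energies were corrected by a small network trained on related steps at the potential's target DFT level.

The calculation puts the cost of this step at a 21.6 kcal/mol barrier. The blind guess of 13.0 kcal/mol for the barrier lay 8.6 kcal/mol too low. Across the whole step the computed structures carry a 12.2 kcal/mol reaction energy, from start to end of the path, the products staying together as one complex. Only one starting conformer and arrangement of the partners was followed.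

Now the geometry. The imide side shows an N6-O4 length of 1.25 Å at the path's start, an N6-O4 distance of 1.32 Å at the saddle and an N6-O4 distance of 1.36 Å at the product end. On the carbon side the optimised structures have a C2-H2 distance of 1.09 Å at the reactant end, against a C2-H2 distance of 1.32 Å in the transition structure. The forecast of 1.30 Å for C2-H2 proved 0.02 Å too short. The oxygen side has H2-O4 measuring 0.98 Å at the path's end, against an H2-O4 distance of 1.27 Å at the transition state. The guess of 1.22 Å for H2-O4 came out 0.05 Å too short. The correction enters the electronic energy only, and the thermal terms are the potential's own.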